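`O=[S:10]1(=O)[CH2:1][CH:9]=[CH:6][C:3](F)=[CH:5][CH2:4]1`

Notes on this ring, starting from the drawing. S10 carries two oxygens and stands between two methylene carbons, C1 and C4. C1 is bonded to C9, and C9 is double-bonded to C6. C4 is bonded to C5, and C5 is double-bonded to C3, which bears the fluorine. The ring has seven atoms.

As drawn: `O=[S:10]1(=O)[CH2:1][CH:9]=[CH:6][C:3](F)=[CH:5][CH2:4]1>>O=[S:10]=O.F/[C:3](=[CH:6]/[CH:9]=[CH2:1])[CH:5]=[CH2:4]`

The step drawn here, read from left to right, is a cheletropic loss of sulfur dioxide from a 2,7-dihydrothiepine 1,1-dioxide to a hexa-1,3,5-triene whose middle double bond is cis along the chain.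

Reading the two sides: C1-S10 and C4-S10 break. C1-C9, C6-C3 and C5-C4 rise to double bonds, while C9-C6 and C3-C5 drop to single bonds.

The forecaster reasoned that the two carbon-sulfur bonds are long and weak next to carbon-carbon bonds and that the leaving molecule is very stable. The barrier should then lie below that of a simple carbon-carbon ring cleavage. The forecaster argued that two carbon-sulfur bonds go and only conjugation and ring relief come back, so the reaction energy should be positive.

Now the height of the pass. Unless something else is named, an energy here is an electronic energy at ωB97M-V/def2-TZVP on geometries from B3LYP-D3(BJ)/def2-SVP in the gas phase, and a barrier is counted from the reactant at its lowest located minimum. In the calculation the step has a barrier of 36.4 kcal/mol in electronic energy above the reactant at its lowest located minimum at ωB97M-V/def2-TZVP//B3LYP-D3(BJ)/def2-SVP in the gas phase. The blind forecast of 27.0 kcal/mol for the barrier in electronic energy above the reactant at its lowest located minimum at ωB97M-V/def2-TZVP//B3LYP-D3(BJ)/def2-SVP in the gas phase was 9.4 kcal/mol too low.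

Same saddle point, other kinds of energy. Zero-point energy comes first, with a barrier of 33.7 kcal/mol in electronic energy with zero-point energy above the reactant at its lowest located minimum at ωB97M-V/def2-TZVP//B3LYP-D3(BJ)/def2-SVP in the gas phase. The enthalpy of activation is the enthalpy difference between the saddle point and the reactant: electronic energy with zero-point and thermal terms and the pressure-volume term, and no entropy term. For this step the calculation reports a barrier of 34.3 kcal/mol in enthalpy above the reactant at its lowest located minimum at ωB97M-V/def2-TZVP//B3LYP-D3(BJ)/def2-SVP in the gas phase. Free energy is next, with a barrier of 32.5 kcal/mol in free energy (harmonic, 1 atm) above the reactant at its lowest located minimum at ωB97M-V/def2-TZVP//B3LYP-D3(BJ)/def2-SVP in the gas phase. Changing how the low modes are treated brings a barrier of 32.8 kcal/mol in free energy (low modes after Grimme, 1 atm) above the reactant at its lowest located minimum at ωB97M-V/def2-TZVP//B3LYP-D3(BJ)/def2-SVP in the gas phase. The standard state is the last switch: the harmonic count has a barrier of 32.5 kcal/mol in free energy (harmonic, 1 M) above the reactant at its lowest located minimum at ωB97M-V/def2-TZVP//B3LYP-D3(BJ)/def2-SVP in the gas phase, and the low-mode count has a barrier of 32.8 kcal/mol in free energy (low modes after Grimme, 1 M) above the reactant at its lowest located minimum at ωB97M-V/def2-TZVP//B3LYP-D3(BJ)/def2-SVP in the gas phase.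

Where does the count start? A second starting point gives a barrier of 36.4 kcal/mol in electronic energy above the minimum at the reactant end of the path at ωB97M-V/def2-TZVP//B3LYP-D3(BJ)/def2-SVP in the gas phase.

Now where the step leads. The path has a 22.5 kcal/mol reaction energy in electronic energy between the minima at the two ends of the path at ωB97M-V/def2-TZVP//B3LYP-D3(BJ)/def2-SVP in the gas phase. The geometry method shows an 11.0 kcal/mol reaction energy in electronic energy between the minima at the two ends of the path at B3LYP-D3(BJ)/def2-SVP in the gas phase. The step carries an 18.2 kcal/mol reaction energy in electronic energy between the separate, relaxed molecules of the two sides at ωB97M-V/def2-TZVP//B3LYP-D3(BJ)/def2-SVP in the gas phase. The blind forecast of 8.0 kcal/mol for the reaction energy in electronic energy between the separate, relaxed molecules of the two sides at ωB97M-V/def2-TZVP//B3LYP-D3(BJ)/def2-SVP in the gas phase was 10.2 kcal/mol too low.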